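`FC(F)(F)c1cccc(/[CH:3]=[CH:1]/[CH2:6][Si:7](F)(F)F)c1>>FC(F)(F)c1cccc([C@@H:3]([CH:1]=[CH2:6])[Si:7](F)(F)F)c1`

`C[Si](C)(C)/[CH:3]=[CH:1]/[CH2:6][Si:7](F)(F)F>>C[Si](C)(C)[C@H:3]([CH:1]=[CH2:6])[Si:7](F)(F)F`

As drawn, from left to right, either reaction is a 1,3-silyl shift of an allylsilane.

The single change between the two structures is the group on C3. In the 3-(trifluoromethyl)phenyl member that group is a benzene ring joined to C3 through one ring carbon, with a trifluoromethyl group on the ring meta to that carbon; in the trimethylsilyl member it is a silicon atom bearing three methyl groups, joined to C3 directly. The rest of each reactant is the same chain: C3 carries one hydrogen and a double bond to C1, drawn trans, C1 is joined to the methylene carbon C6, and C6 holds Si7, a silicon bearing three fluorines. In both reactions Si7-C3 forms and Si7-C6 breaks, so the trifluorosilyl group passes from one end of the three-carbon chain to the other. C1-C3 drops to a single bond and C6-C1 rises to a double bond. C3 is an atom on which a new bond forms, and the changed group stands directly on it; in the 3-(trifluoromethyl)phenyl member the trifluoromethyl group itself sits out on the ring. Each product has a vinyl group made of C1 and C6, with C6 as its methylene end. That vinyl group stands on C3, which bears four different groups in the product: hydrogen, Si7 with its fluorines, the vinyl group and the changed group.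

No lower barrier is named where the two lie within 1.0 kcal/mol; the barriers are given in electronic energy, in the gas phase; either member's barrier starts from the reactant at its lowest located minimum; one set of geometries, from B3LYP-D3(BJ)/def2-SVP, serves both levels.

At M06-2X/def2-TZVP the calculation gives 46.7 kcal/mol for the 3-(trifluoromethyl)phenyl member and 42.5 kcal/mol for the trimethylsilyl member; between the two lies a gap of 4.2 kcal/mol, the trimethylsilyl member being the lower.

The 3-(trifluoromethyl)phenyl member's barrier stands at 47.5 kcal/mol and the trimethylsilyl member's at 43.3 kcal/mol at ωB97M-V/def2-TZVP: the two lie 4.2 kcal/mol apart, and the trimethylsilyl member has the lower barrier.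

Between M06-2X/def2-TZVP and ωB97M-V/def2-TZVP the two barriers move by +0.8 kcal/mol (the 3-(trifluoromethyl)phenyl member) and +0.8 kcal/mol (the trimethylsilyl member): taken as the trimethylsilyl member's barrier less the 3-(trifluoromethyl)phenyl member's, the gap is -4.2 kcal/mol before the change and after, the same to the tenth.

With 245 pairs of 186 reactions of this class counted, a barrier's move has a median size of 1.4 kcal/mol, a gap's move one of 0.2 kcal/mol, and eight of ten gaps move by no more than 0.6 kcal/mol; 153 of the pairs have a gap that is called at M06-2X/def2-TZVP: at ωB97M-V/def2-TZVP the order is kept in 140 of these, turned round in none and too close to call in 13; this pair is one of those counted.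

With a further pair of the class in view, the estimate of the gap at ωB97M-V/def2-TZVP is the gap at M06-2X/def2-TZVP, to within 0.6 kcal/mol in eight cases of ten; against a gap's 0.2 kcal/mol, a barrier's own median move is 1.4 kcal/mol: twice as much or more; none of these numbers says how accurate either level is.

For this pair the gap's move is 0.0 kcal/mol: within the 0.6 kcal/mol that covers eight cases of ten; the pair's order holds: the trimethylsilyl member has the lower barrier at M06-2X/def2-TZVP and at ωB97M-V/def2-TZVP.

How often such an estimate holds was counted on some computed cases of the class; for further cases it may hold less often.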